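Student: How high is the barrier for this ring opening, and what is the reaction energy?

Here is the problem as it is set. Consider the step `C[CH:5]1CC(O)(O)[C:8]1(O)[OH:2]>>C[CH2:5]CC(O)(O)[C:8](O)=[O:2]`. The saddle point and the energies are the RGD1 data set's: electronic energies at B3LYP-D3/TZVP in the gas phase, each side as the set optimised it. The set assigned the saddle point to this reaction with a trained classifier and reports no path followed from it at a DFT level. Bond orders (Wiberg, IAO basis) and IAO charges are ours, at B3LYP-D3(BJ)/def2-SVP on the set's geometries. Give the barrier above the reactant and the reaction energy in that convention.

Now the solution, read off the structures. The reactant `C[CH:5]1CC(O)(O)[C:8]1(O)[OH:2]` is a four-membered carbon ring. C8 is a ring carbon with two hydroxyl groups, one of them O2-H2, and C5 is the neighbouring ring carbon that bears the methyl group. In the product `C[CH2:5]CC(O)(O)[C:8](=[O:2])O` the ring is open. C5-C8 breaks, O2-H2 breaks, C5-H2 forms, and C8-O2 rises to a double bond, which makes C8 the carbon of a carboxylic acid group. The four reacting atoms C5, C8, O2 and H2 form a ring of four atoms at the transition state.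

How high should such a barrier be? The forecaster reasoned that a four-centre arrangement enforces poor orbital alignment, so it expected a high barrier. It thought that the hydroxyl groups and the methyl group would ease the step without removing that penalty. The forecaster argued that C5 must build up electron density to accept the hydrogen, so C5-C8 should be strongly stretched. It expected O2-H2 to be only moderately lengthened, since the hydrogen should sit closer to the oxygen than to the carbon.

For the geometry of the four-atom ring, the calculation gives lengths of 1.48 Å for C5-H2 and 1.26 Å for O2-H2 and 1.97 Å for C5-C8 at the transition state. On the bond to hydrogen: the forecast of 1.25 Å for O2-H2 is 0.01 Å shorter than the calculated value and counts as a hit. On the ring bond: the forecast of 2.10 Å for C5-C8 is 0.13 Å longer than the calculated value and counts as a hit. On how far the new bond has come: C5-H2 has made 26% of its change in bond order, and at the transition state, C5-C8 is further along than C5-H2.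

For the energy of the saddle point, the calculation gives a barrier above the reactant that comes to 67.8 kcal/mol. On that height: the blind forecast of 58.0 kcal/mol for the barrier lies 9.8 kcal/mol under the calculated value. For the open-chain acid the calculation gives a reaction energy of -23.9 kcal/mol. The way back to the ring has a reverse barrier above the product that comes to 91.7 kcal/mol.

Answer: a barrier of 67.8 kcal/mol above the reactant at B3LYP-D3/TZVP; a reaction energy of -23.9 kcal/mol at B3LYP-D3/TZVP.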